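`C/[N+:7]([CH2-:2])=[CH:9]/C#N.NC(=O)[CH:8]=[CH2:6]`

Both reactions start from the same azomethine ylide, `[CH2-:2]/[N+:7](C)=[CH:9]\C#N`, in which N7 carries a methyl group and joins the bare methylene end C2 to C9, the carbon that bears the cyano group. Its partner is a terminal alkene in which C6 is a methylene end and C8 carries the one group that varies: a carbamoyl group in `[CH2:6]=[CH:8]C(N)=O`, a cyclopropyl group in `[CH2:6]=[CH:8]C1CC1`. Two bonds form, C9-C8 and C2-C6, and the products are the pyrrolidines `C[N:7]1[CH2:2][CH2:6][C@H:8](C(N)=O)[C@H:9]1C#N` and `C[N:7]1[CH2:2][CH2:6][C@@H:8](C2CC2)[C@@H:9]1C#N`. The varied group thus sits on C8, an atom that gains a bond.

From the structures, the forecaster reasoned that the ylide would donate into the alkene. The carbamoyl group should lower the alkene's empty orbital and polarize the double bond. The forecaster judged the cyclopropyl group to be a weak donor that would do neither. The forecaster expected the carbamoyl member to have the lower barrier and committed itself to a definite gap between the two.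

Barriers are counted from the separated molecules; unless something else is named they are given in electronic energy, in the gas phase, at ωB97M-V/def2-TZVP//B3LYP-D3(BJ)/def2-SVP. The blind forecast that the carbamoyl member would have the lower barrier holds: the barrier in electronic energy above the separated molecules at ωB97M-V/def2-TZVP//B3LYP-D3(BJ)/def2-SVP in the gas phase for the cyclopropyl member, 3.7 kcal/mol, is higher than that for the carbamoyl member, -5.4 kcal/mol. On the size of the separation, the blind forecast of 6.0 kcal/mol for the gap by which the carbamoyl member would lie below the other, both barriers taken in electronic energy above the separated molecules at ωB97M-V/def2-TZVP//B3LYP-D3(BJ)/def2-SVP in the gas phase, came out 3.1 kcal/mol too small. Going from the cyclopropyl member to the carbamoyl member, the barrier in electronic energy above the separated molecules at ωB97M-V/def2-TZVP//B3LYP-D3(BJ)/def2-SVP in the gas phase of the carbamoyl member lies 9.1 kcal/mol below that of the cyclopropyl member. For the method behind the geometries, the barrier in electronic energy above the separated molecules at B3LYP-D3(BJ)/def2-SVP in the gas phase for the cyclopropyl member, 0.4 kcal/mol, is higher than that for the carbamoyl member, -9.9 kcal/mol.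

Attention now turns to the two transition states. The bond orders are of Wiberg's kind, in the IAO basis and the charges are IAO charges, at B3LYP-D3(BJ)/def2-SVP. The bond to ask about next is C9-C8, the new bond at the atom that carries the group. The share of its change in bond order that C9-C8 has made at the transition state of the cyclopropyl member, 23%, is larger than that at the transition state of the carbamoyl member, 17%. The other new bond, C2-C6, joins the two methylene ends. The two members are about the same in the share of its change in bond order that C2-C6 has made and the charge on C2, all at the transition state. The transition state is early in both members.

The charge on the substituted carbon comes next. The charge on C8 at the transition state of the cyclopropyl member, -0.13 e, is more positive than that at the transition state of the carbamoyl member, -0.22 e. At the far end of the path lie the two pyrrolidines. The reaction energy in electronic energy between the separate, relaxed molecules of the two sides at ωB97M-V/def2-TZVP//B3LYP-D3(BJ)/def2-SVP in the gas phase for the cyclopropyl member, -64.1 kcal/mol, is higher than that for the carbamoyl member, -65.3 kcal/mol. The remaining alkene carbon is C6, the methylene end that bonds to C2. The charge on C6 at the transition state of the carbamoyl member, -0.27 e, is more positive than that at the transition state of the cyclopropyl member, -0.32 e. Does the charge on C6 go along with the barrier here? In this pair the lower barrier in electronic energy above the separated molecules at ωB97M-V/def2-TZVP//B3LYP-D3(BJ)/def2-SVP in the gas phase goes with the less negative charge on C6 at the transition state.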